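On seeing the structures, the forecaster thought of a ring closure in which a three-atom unit of carbon, nitrogen and oxygen adds across an alkene. The drawn product, `C[C:3]1(C)[CH2:4][O:5][NH:8][C:2]1(C)C`, is a five-membered ring. To name the players, partner A is `C[C:2](C)=[NH+:8][O-:5]`, which bears C2, O5 and N8, and partner B is `[CH2:4]=[C:3](C)C`, which bears C3 and C4. C2-C3 forms and C4-O5 forms, and no bond is marked as breaking.

How would the two new bonds compare at the saddle point? The forecaster reasoned that C2 and C3 each carry two methyl groups, so that these four groups would push against each other as the carbons approach. It reasoned that C4 is an open methylene end and that O5 is a small terminus. The forecaster also pictured the oxygen as the end of the three-atom unit that should seek the methylene carbon of a methyl-substituted alkene, a picture that is probably mistaken, as such an oxygen usually bonds to the more substituted carbon. The carbon-oxygen contact was therefore expected to be the shorter one, and the carbon-carbon contact was expected to stay the longer one.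

How high a climb, and where on the path? The forecaster argued that the meeting of the two dimethyl-bearing carbons should make the barrier greater than that of an unsubstituted pair. It reasoned that two pi bonds become two sigma bonds, so that the reaction should release energy. The forecaster concluded that the transition state would be central, with the forming bonds at intermediate lengths.

Now the geometry of the saddle point. The optimised structure has C2-C3 measuring 2.26 Å at the transition state. On this distance, the forecast of 2.50 Å for C2-C3 is 0.24 Å longer than the calculated value.

The oxygen end comes next. Here the calculation finds C4-O5 measuring 2.04 Å. The forecast of 2.05 Å for C4-O5 is 0.01 Å longer than the calculated value and counts as a hit.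

How far have the bonds come? A word on terms: by bond order is meant the Wiberg bond order in the IAO basis, by charge the IAO charge, at B3LYP-D3(BJ)/def2-SVP. For the pair of new bonds, the bond order of C2-C3 at the transition state, 0.36, and that of C4-O5, 0.40, are about the same. In the calculation, on average the two forming bonds stand at 40% of their change in bond order at the transition state. As to the place of the saddle point on the path, the blind forecast that the transition state would be central holds: this is a central transition state.

What does it cost each partner to reach that shape? For all that follows, energies are given in electronic energy at ωB97M-V/def2-TZVP//B3LYP-D3(BJ)/def2-SVP in the gas phase, unless something else is named, and a barrier is counted from the complex of the two partners. The bending takes 18.9 kcal/mol of electronic energy to distort partner A into its transition-state shape at B3LYP-D3(BJ)/def2-SVP in the gas phase. The alkene needs 13.5 kcal/mol of electronic energy to distort partner B into its transition-state shape at B3LYP-D3(BJ)/def2-SVP in the gas phase. Against these stands an electronic interaction energy of -17.7 kcal/mol between the two distorted partners at the transition state at B3LYP-D3(BJ)/def2-SVP in the gas phase.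

The last question is the height of the climb. The computed path shows a barrier of 24.4 kcal/mol in electronic energy above the complex of the two partners at ωB97M-V/def2-TZVP//B3LYP-D3(BJ)/def2-SVP in the gas phase. Regarding this height, the blind forecast of 21.0 kcal/mol for the barrier in electronic energy above the complex of the two partners at ωB97M-V/def2-TZVP//B3LYP-D3(BJ)/def2-SVP in the gas phase lies 3.4 kcal/mol under the calculated value.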